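The forecaster thought first of a ring closing in one go. It reasoned that the carbon and oxygen ends of the three-atom unit would add across the triple bond of the other molecule. Before we follow that further, let us fix the names on the board: partner A is `[O-:9][N+:3]#[C:8]c1ccc(F)cc1`, which bears N3, C8 and O9, and partner B is `C[C:5]#[C:1]Br`, which bears C1 and C5. As drawn, C8-C5 forms and O9-C1 forms, and the outcome is `C[c:5]1[c:8](-c2ccc(F)cc2)[n:3][o:9][c:1]1Br`, a five-membered ring that carries the bromine on C1 and the methyl group on C5.

Now the rest of the forecaster's reasoning. The forecaster argued that additions of this kind would run fast, and that a halogen on an internal triple bond should cost the reaction next to nothing. On the geometry, the forecaster took the oxygen end to be the harder terminus and mistook it for the less nucleophilic one, though in a nitrile oxide the oxygen is the more nucleophilic end; from that premise it reasoned that the carbon-carbon contact should be the tighter of the two at the saddle point. The forecaster judged the step to be strongly downhill, and it reasoned that the saddle point should therefore come early with both new bonds still long.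

We turn to the calculation and begin with geometry. The reacting atoms form a ring of five atoms at the saddle point. For the carbon-carbon contact, the optimised structure has C8-C5 measuring 2.27 Å at the transition state. The forecast of 2.20 Å for C8-C5 came out 0.07 Å too short, which counts as a hit. The partner contact on the oxygen side appears as O9-C1 measuring 2.29 Å. As to that distance, the forecast of 2.38 Å for O9-C1 came out 0.09 Å too long, which counts as a hit. For scale we write beside them C8-C5 measuring 1.44 Å at the product end of the path and O9-C1 measuring 1.34 Å.

How far have the bonds come? One convention goes on the board: by bond order is meant the Wiberg bond order in the IAO basis, by charge the IAO charge, at B3LYP-D3(BJ)/def2-SVP. With that fixed, C8-C5 stands at 20% of its change in bond order at the transition state, and O9-C1 stands at 18% of its change in bond order. On where the saddle point lies along the path: the blind forecast that the transition state would be early holds: the saddle point is early.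

What does it cost each molecule to take up its shape at the saddle point? Here we need a convention for the energies: what follows is electronic energy at M06-2X/def2-TZVP on geometries from B3LYP-D3(BJ)/def2-SVP in the gas phase wherever nothing else is named, with each barrier counted from the complex of the two partners. For the first molecule the bill is 17.1 kcal/mol of electronic energy to distort partner A into its transition-state shape at B3LYP-D3(BJ)/def2-SVP in the gas phase. For the second we write 9.7 kcal/mol of electronic energy to distort partner B into its transition-state shape at B3LYP-D3(BJ)/def2-SVP in the gas phase. Against these stands an electronic interaction energy of -12.6 kcal/mol between the two distorted partners at the transition state at B3LYP-D3(BJ)/def2-SVP in the gas phase.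

How high is the barrier from the complex? The end of the path lies at a reaction energy in electronic energy between the minima at the two ends of the path at M06-2X/def2-TZVP//B3LYP-D3(BJ)/def2-SVP in the gas phase that comes to -75.2 kcal/mol. The value we underline on the board is a barrier of 25.4 kcal/mol in electronic energy above the complex of the two partners at M06-2X/def2-TZVP//B3LYP-D3(BJ)/def2-SVP in the gas phase. The blind forecast of 14.5 kcal/mol for the barrier in electronic energy above the complex of the two partners at M06-2X/def2-TZVP//B3LYP-D3(BJ)/def2-SVP in the gas phase came out 10.9 kcal/mol too low.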